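Which bonds change, and between which labelled atoms, in `CCO[C:4](=[CH2:5])[N-:2][N+:1]#[C:6]c1ccccc1>>CCO[C:4]1=[N:2][N:1]=[C:6](c2ccccc2)[CH2:5]1`? On the left-hand side, C6 bears a phenyl ring, C4 bears an ethoxy group through its oxygen, and C5 is a methylene end with two hydrogens. As drawn, from left to right, this step is a 1,5-electrocyclisation of an N-vinyl nitrile imine.

The reactant is an open chain of five heavy atoms, read in the order C5, C4, N2, N1, C6, and the phenyl ring and the ethoxy group are its two substituents beyond hydrogen. C5 and C4 are joined by a double bond. C4 is also joined to N2, by a single bond, so the ethoxy oxygen stands on the carbon next to the first nitrogen of the chain. N2 carries a formal negative charge and has C4 and N1 as its two neighbours. N1 carries a formal positive charge and is joined to C6 by a triple bond. C6 has N1 on one side and the phenyl ring on the other. The two ends of the chain, C5 and C6, are unbonded in the reactant.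

One bond forms: C6-C5, which joins these two ends. Nothing is drawn as breaking. C4-C5 drops to a single bond. N2-C4 rises to a double bond. C6-N1 drops from a triple bond to a double bond. N2-N1 is drawn as a single bond on both sides.

What is new in the product is a five-membered ring, closed by C6-C5 and free of formal charges; in it C4 bears the ethoxy group, C6 bears the phenyl ring, and C5 is the methylene between them.

Counted from the reactant at its lowest located minimum; in this class one molecule passes through the saddle point; all at B3LYP-D3(BJ)/def2-SVP in the gas phase, the geometries and harmonic frequencies too. Vibrations keep half a quantum each even at absolute zero: the zero-point energy; its change on the way to the saddle point goes into the barrier. In electronic energy 13.5 kcal/mol, with zero-point energy 13.1 kcal/mol: this reaction's correction comes to -0.4 kcal/mol. 99 reactions counted for the class: a median correction of -0.7 kcal/mol, four in five between -0.8 kcal/mol and -0.5 kcal/mol. A margin of 0.2 kcal/mol around the electronic barrier less 0.7 kcal/mol took in at least four in five of these reactions: keep it for a further reaction. What the median correction gives here, 12.8 kcal/mol, misses the computed 13.1 kcal/mol by 0.3 kcal/mol: outside the margin.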